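`[CH2:7]=[S+:2][O-:6].C/[CH:9]=[CH:3]\C=O`

Which bonds have to be made and broken here, with C7-C9 and O6-C3 as the place to start? You can read them off the reaction as drawn: `[CH2:7]=[S+:2][O-:6].C/[CH:9]=[CH:3]\C=O>>C[C@@H:9]1[CH2:7][S:2][O:6][C@@H:3]1C=O`. As drawn, from left to right, this step is a 1,3-dipolar cycloaddition of a sulfine (a thiocarbonyl oxide) to an alkene.

Take the two molecules in turn. What is `[CH2:7]=[S+:2][O-:6]`? It is a chain of three heavy atoms: the methylene carbon C7 is double-bonded to S2, and S2 is single-bonded to O6. As drawn, S2 carries a positive formal charge and O6 a negative one. And what is `C/[CH:9]=[CH:3]\C=O`? It is an unsaturated aldehyde of four carbons, with its carbon-carbon double bond between C9 and C3. What sits at those two atoms? C9 carries a methyl group and one hydrogen, and C3 carries the formyl group and one hydrogen. The slashes in the drawing place the methyl group and the formyl group cis to each other across that double bond.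

Now you can pair the ends. C7 bonds to C9 and O6 bonds to C3, so C7-C9 forms and O6-C3 forms. C7-S2 drops to a single bond, and C9-C3 drops to a single bond. The formyl group keeps its own double bond to oxygen as drawn.

What is new in the product, `C[C@@H:9]1[CH2:7][S:2][O:6][C@@H:3]1C=O`? You have a saturated ring of five atoms, made up of C7, S2, O6, C3 and C9, and the formal charges are gone. C3 now bears O6 beside the formyl group, and C9 bears C7 beside the methyl group.

Both barriers are electronic energies in the gas phase, counted from the separated molecules, on geometries from B3LYP-D3(BJ)/def2-SVP. This step's barrier reads 18.2 kcal/mol at M06-2X/def2-TZVP and 19.5 kcal/mol at ωB97M-V/def2-TZVP, a move by +1.3 kcal/mol. Of its class 423 steps are computed alike: for them that move has a median of +0.3 kcal/mol, and eight of ten lie between -0.3 kcal/mol and +0.8 kcal/mol: this step lies over the upper end of that span. Between M06-2X/def2-TZVP and ωB97M-V/def2-TZVP the class's median move is small, +0.3 kcal/mol: on a next step of this class computed alike it is the allowance that counts: 0.6 kcal/mol around the barrier at M06-2X/def2-TZVP with the median added, as in eight of ten or more of these steps. Tried on this step: 18.5 kcal/mol expected, 19.5 kcal/mol found at ωB97M-V/def2-TZVP: off by 1.0 kcal/mol, outside the allowance.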